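How far along its path does the saddle point of the step `N#CC[C:5]([CH:7]=[CH2:6])=[N+:3]=[N-:8]>>N#CC[C:5]1=[CH:7][CH2:6][N:8]=[N:3]1` lie, and where does that place the step among the steps of its class?

C6-N8 is the one new bond that has to be made. No bond has to be broken outright: C6-C7 drops to a single bond, and C7-C5 rises to a double bond. The step drawn here, read from left to right, is a 1,5-electrocyclisation of a vinyldiazo compound to a 3H-pyrazole.

The reactant holds the reacting atoms in an open chain that runs C6, C7, C5, N3, N8. C6 is the terminal methylene of the vinyl group and is doubly bonded to C7, which bears one hydrogen. C7 is singly bonded to C5, the carbon of the diazo group. C5 is doubly bonded to N3, and N3 is doubly bonded to the terminal N8. As drawn, N3 carries a formal positive charge and N8 a formal negative charge. C6 and N8 stand at the two ends of this chain and share no bond in the reactant.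

The product has a five-membered ring. Going round it, C5 is doubly bonded to C7, C7 is singly bonded to C6, C6 is singly bonded to N8, N8 is doubly bonded to N3, and N3 is singly bonded to C5. No atom of the product carries a formal charge. N3-N8 is drawn as a double bond on both sides of the arrow. Reactant and product are isomers: every atom of the ring comes from the open chain, and no atom is gained or lost.

The one substituent on the reacting atoms is the cyanomethyl group on C5, and C5 carries it on both sides of the arrow. Its methylene links C5 to the cyano group, whose carbon-nitrogen triple bond is drawn the same in both structures. C7 bears its one hydrogen in both structures, and C6 bears two hydrogens in both. N3 and N8 bear no substituent at all.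

How far has C6-N8 come at the saddle point?

Energies are electronic, at B3LYP-D3(BJ)/def2-SVP in the gas phase, counted from the minimum at the reactant end of the path; how far a bond has come means the share made of its change in Wiberg bond order between the path's two ends. The barrier comes to 23.9 kcal/mol, the reaction energy to -10.7 kcal/mol. The saddle point in numbers: C6-N8 2.23 Å (bond order 0.44). There the forming bond has come 38% of its way; in its class, 58 steps computed alike, the median is 41% and eight of ten lie between 38% and 43%: this step lies at the lower edge of that span. Of these steps the half with a reaction energy of -2.4 kcal/mol or under has its saddle points at a median of 40%, the other half at 42%: in this class the bonds have come less far at the saddle points of the steps with the lower reaction energies; this step is of the half with the lower reaction energies. Over 87 classes computed alike the classes' saddle points lie at a median of 27% in the most downhill third of the classes, by their median reaction energies (-107.9 kcal/mol to -31.5 kcal/mol), of 39% in the middle third and of 51% in the third at the uphill end (-9.5 kcal/mol to +39.7 kcal/mol); this step's class, at -2.4 kcal/mol, stands in the last third; for related steps textbooks know this direction, the more downhill the earlier the saddle point, as the Hammond postulate. With the geometries unchanged, a better level, ωB97M-V/def2-TZVP, gives this step a reaction energy of -18.5 kcal/mol. At ωB97M-V/def2-TZVP the median reaction energy for this step's class would be about -9 kcal/mol in place of -2.4 kcal/mol.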